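Let us put the step on the board and take our time with it: `C[N:8]=[N+:4]=[N-:1].COC(OC)[C:6]#[C:3]C>>COC(OC)[c:6]1[n:1][n:4][n:8](C)[c:3]1C`.

On seeing these structures the forecaster thought of an unactivated alkyne and a plain alkyl azide. As drawn, from left to right, this step is a 1,3-dipolar cycloaddition of an azide to an alkyne. Partner A is `C[N:8]=[N+:4]=[N-:1]`, which bears N1, N4 and N8, and partner B is `C[C:3]#[C:6]C(OC)OC`, which bears C3 and C6.

We read the labels off the drawing. N8 carries a methyl group, N4 sits in the middle of its chain, and N1 is the bare terminal nitrogen. C3 carries a methyl group, and C6 carries the carbon with the two methoxy groups. Two bonds form, N1-C6 and N8-C3, and these close a five-membered ring.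

Let us follow the forecaster along the board. The forecaster reasoned that the acetal end would withdraw electrons only mildly, by induction. It reasoned that two molecules becoming one would lose translational and rotational freedom. It expected that loss to lift the free-energy barrier above the electronic one. From these thoughts it guessed a figure for the free-energy barrier.

The forecaster mistook N1 for the more nucleophilic end, which in an azide is the substituted nitrogen, and argued that C6 should be the more electrophilic carbon. It expected N1-C6 to be the shorter of the two forming bonds at the transition state. The forecaster reasoned that the methyl on N8 would come up beside the methyl on C3. It thought the substituted nitrogen would react less readily, and it expected N8-C3 to stay the longer bond.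

The forecaster pictured forming bonds still long against their final lengths in a ring already clearly shaped. It concluded that the transition state would be central.

We turn now to the calculation. The path runs in one stage.

Take N1-C6. We look at the transition state and find N1-C6 measuring 2.13 Å at the transition state. The forecast of 2.15 Å for N1-C6 turned out 0.02 Å too long, which counts as a hit.

Now the methylated nitrogen and its carbon. The other forming bond comes in with N8-C3 measuring 2.25 Å. The forecast of 2.35 Å for N8-C3 turned out 0.10 Å too long, which counts as a hit.

Let us write the two side by side. N1-C6 at the transition state, 2.13 Å, is shorter than N8-C3, 2.25 Å. For scale, the path ends with N1-C6 measuring 1.36 Å at the product end of the path and N8-C3 measuring 1.36 Å.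

We need a word on terms. By bond order is meant the Wiberg bond order in the IAO basis, by charge the IAO charge, at B3LYP-D3(BJ)/def2-SVP.

How far have the two new bonds come? The transition state shows a bond order of 0.25 for N8-C3 at the transition state and a bond order of 0.30 for N1-C6. The bonds that the partners bring along show a bond order of 1.47 for N8-N4, a bond order of 2.09 for N4-N1 and a bond order of 2.47 for C3-C6.

We can put the new bonds on a common scale. N8-C3 stands at 20% of its change in bond order, and N1-C6 stands at 23% of its change in bond order. The two forming bonds have made 21% of their change in bond order on average. N1-C6 and N8-C3 are about equally far along at the transition state, and the calculation gives a synchronicity of 0.92 at the transition state. The blind forecast that the transition state would be central does not hold: this is an early transition state.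

Now the energies: unless the sentence names something else, read every energy as free energy (low modes after Grimme, 1 atm) at ωB97M-V/def2-TZVP on geometries from B3LYP-D3(BJ)/def2-SVP in the gas phase and every barrier as measured from the separated molecules.

We begin with the frontier orbitals of the two partners. The calculation places the HOMO of partner A at -7.0 eV at B3LYP-D3(BJ)/def2-SVP and the LUMO of partner A at -0.8 eV at B3LYP-D3(BJ)/def2-SVP. Beside them we write the HOMO of partner B at -7.1 eV at B3LYP-D3(BJ)/def2-SVP and the LUMO of partner B at 0.9 eV at B3LYP-D3(BJ)/def2-SVP.

Which pairing of orbitals stands closer on our board? The gap from the HOMO of partner B to the LUMO of partner A at B3LYP-D3(BJ)/def2-SVP, 6.3 eV, is smaller than the gap from the HOMO of partner A to the LUMO of partner B at B3LYP-D3(BJ)/def2-SVP, 8.0 eV.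

We follow the charge across the gap between the two molecules: partner B has given up 0.03 e of charge at the transition state, and partner A has taken up 0.03 e of charge at the transition state.

Let us look at the far end of the step before we come back to the climb. The board gets a reaction energy that comes to -58.6 kcal/mol in free energy (low modes after Grimme, 1 atm) between the separate, relaxed molecules of the two sides at ωB97M-V/def2-TZVP//B3LYP-D3(BJ)/def2-SVP in the gas phase.

What does each partner pay for its shape, and what comes back when the two meet? The 18.7 kcal/mol of electronic energy to distort partner A, the 9.0 kcal/mol of electronic energy to distort partner B and the electronic interaction energy of -13.1 kcal/mol between them add up to the barrier of 14.6 kcal/mol in electronic energy above the separated molecules at B3LYP-D3(BJ)/def2-SVP in the gas phase.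

We close on the climb in free energy, where the calculation gives a barrier of 33.9 kcal/mol in free energy (low modes after Grimme, 1 atm) above the separated molecules at ωB97M-V/def2-TZVP//B3LYP-D3(BJ)/def2-SVP in the gas phase. The blind forecast of 31.0 kcal/mol for the barrier in free energy (low modes after Grimme, 1 atm) above the separated molecules at ωB97M-V/def2-TZVP//B3LYP-D3(BJ)/def2-SVP in the gas phase turned out 2.9 kcal/mol too low.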